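Take the step as drawn: `C[Se@:9](=[O:7])[C@@:1]1(C2OCCO2)CCC[CH2:8]1>>C[Se:9][OH:7].C1C[C:1](C2OCCO2)=[CH:8]C1`. The step drawn here, read from left to right, is a selenoxide syn elimination. What sits on the reacting atoms? You start at Se9, which carries a methyl group and O7, drawn with a double bond, and is bonded to C1. C1 is a carbon of a cyclopentane ring, and besides Se9 it bears a dioxolane ring, attached through the carbon between that ring's two oxygens. Beside C1 in the cyclopentane stands C8, a methylene carbon, and one of its two hydrogens is H8. Which bonds change? The H8-C8 bond breaks as H8 passes to O7, where the H8-O7 bond forms. The C1-Se9 bond breaks in the same step, Se9-O7 drops to a single bond, and C8-C1 rises to a double bond. What comes out? You get two molecules. One has a selenium atom bearing the methyl group and a hydroxyl group made of O7 and the former H8. The other is a cyclopentene carrying the dioxolane ring on C1. All barriers rest on electronic energies from B3LYP-D3(BJ)/def2-SVP; every structure stays as optimised in the gas phase; a solvent model changes the energy alone; as its zero a barrier has the reactant at its lowest located minimum. For this step the calculation gives a barrier of 16.4 kcal/mol in the gas phase and of 18.4 kcal/mol in a conductor-like polarizable continuum model of acetonitrile: a change of +2.0 kcal/mol. In the class as counted, 134 steps, a median shift of +2.1 kcal/mol is found, and a span of +0.8 kcal/mol to +3.0 kcal/mol for eight of ten; this step, itself counted, lies within that span. With a further step of the class in view, the barrier in the conductor-like model of acetonitrile is estimated as the one in the gas phase plus 2.1 kcal/mol; the margin on that is 1.3 kcal/mol (so far does the span reach from its median); no error of a continuum model is in that margin, only the spread of the shift; with 1.3 kcal/mol of margin on 2.1 kcal/mol, eight cases of ten share the sign of the shift, while its size runs from +0.8 kcal/mol to +3.0 kcal/mol. On the present step 16.4 kcal/mol plus 2.1 kcal/mol comes out at 18.5 kcal/mol, beside 18.4 kcal/mol computed in the conductor-like model of acetonitrile; the gap, 0.1 kcal/mol, lies inside the margin; with nothing added the gap would be 2.0 kcal/mol. On the same geometries the more reliable ωB97M-V/def2-TZVP gives this step a gas-phase barrier of 23.5 kcal/mol.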